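`C[C:7](Br)=[CH2:2].Clc1ccc([C:1](=[O:5])[O:4][OH:8])cc1>>C[C@:7]1(Br)[CH2:2][O:8]1.Clc1ccc([C:1]([OH:5])=[O:4])cc1`

`C[C:7](Br)=[CH2:2].Fc1c(F)c(F)c([C:1](=[O:5])[O:4][OH:8])c(F)c1F>>C[C@@:7]1(Br)[CH2:2][O:8]1.Fc1c(F)c(F)c([C:1]([OH:5])=[O:4])c(F)c1F`

The two reactions drawn here belong to one class: read from left to right, each is an epoxidation of an alkene by a peracid (the Prilezhaev reaction).

The single change between the two structures is the aryl group on C1 of the peracid. In the 4-chlorophenyl member it is a benzene ring with one chlorine, on the ring carbon opposite C1; in the pentafluorophenyl member it is a benzene ring with a fluorine on each of the five ring carbons not bonded to C1. The alkene is the same in both: C7 carries a methyl group and a bromine and is doubly bonded to the methylene carbon C2. In the peracid, C1 is doubly bonded to O5 and singly bonded to O4, O4 is joined to O8, and O8 carries H8. In both members, C2-O8 and C7-O8 form, and a three-membered ring closes. O8-O4 breaks, O8-H8 breaks, and H8-O5 forms. C2-C7 drops to a single bond, C1-O5 drops to a single bond, and O4-C1 rises to a double bond. The changed group is bonded directly to C1, an atom at which no bond forms or breaks as drawn; O4 and O5, the neighbours of C1, are the atoms where a bond breaks and a bond forms. The products are an epoxide, with the methyl group and the bromine on C7, and a carboxylic acid, in which O5 bears the former H8, O4 is the carbonyl oxygen, and C1 still carries the changed group.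

Both kinds of energy are asked on one set of geometries, optimised at B3LYP-D3(BJ)/def2-SVP, with the harmonic frequencies from there; a gap is called only where it is larger than 1.0 kcal/mol; all barriers here come from one level, B3LYP-D3(BJ)/def2-SVP, in the gas phase; both members' barriers are counted from the separated molecules; a free energy here means 298.15 K and an ideal gas at 1 atm for every molecule; two freely moving molecules have become one body at the saddle point, which trades translation and rotation for vibration, and the free energy counts this trade where the electronic energy does not. The 4-chlorophenyl member comes to a barrier of 13.9 kcal/mol in electronic energy, the pentafluorophenyl member to one of 11.9 kcal/mol: the two lie 2.0 kcal/mol apart, and the pentafluorophenyl member has the lower barrier. In free energy one finds a barrier of 24.7 kcal/mol for the 4-chlorophenyl member and of 22.5 kcal/mol for the pentafluorophenyl member; the gap is 2.2 kcal/mol, and the lower barrier is the pentafluorophenyl member's. From electronic energy to free energy the 4-chlorophenyl member's barrier moves by +10.8 kcal/mol and the pentafluorophenyl member's by +10.6 kcal/mol: the gap (the pentafluorophenyl member's barrier less the 4-chlorophenyl member's) goes from -2.0 kcal/mol to -2.2 kcal/mol and so moves by 0.2 kcal/mol. Over 551 counted pairs, made of 404 reactions of this class, a single barrier moves by a median of 10.9 kcal/mol, the gap of a pair by a median of 0.3 kcal/mol, signs left aside; eight of ten gaps keep within 0.8 kcal/mol; of the 390 pairs whose gap is called in electronic energy, the order is kept in free energy by 361, turned round by none and too close to call for 29; this pair is one of those counted. When a further pair of the class is taken up, the gap in free energy is estimated as the gap in electronic energy, plus or minus 0.8 kcal/mol in eight cases of ten; a barrier by itself moves by 10.9 kcal/mol in the median, at least twice as far as a gap (0.3 kcal/mol); these numbers are on the change of the kind of energy alone, not on how true the harmonic treatment is. This pair's own move of the gap, 0.2 kcal/mol, lies within the 0.8 kcal/mol of eight in ten; the pair's order holds: the pentafluorophenyl member has the lower barrier in electronic energy and in free energy.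

How often such an estimate holds was counted on some computed cases of the class; for further cases it may hold less often.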